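`N/[C:9](=[N:12]/O)[C:11](=[O:8])[NH:6]O` is the starting structure of the first reaction, and `c1c[cH:4]c([NH2:2])[nH]1` is the starting structure of the second reaction. The first molecule is an open chain. C9 bears an amino group and is doubly bonded to N12, which bears a hydroxyl group. C9 is also joined to C11, a carbonyl carbon with O8 as its oxygen. C11 is bonded to N6, a nitrogen that bears one hydrogen and a hydroxyl group of its own. Two hydroxyl-bearing nitrogen atoms stand at the ends of the chain N12, C9, C11 and N6, and at the start they are not bonded to each other. The second molecule is a pyrrole: a ring of five atoms, four carbons and one nitrogen that bears a hydrogen. The ring carbon next to the ring nitrogen bears the amino group with N2, and the next ring carbon along is C4, which bears H4. The two remaining ring carbons bear one hydrogen each, and the molecule holds no oxygen.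

The product of the first reaction is `N[C:9]([N:12](O)[NH:6]O)=[C:11]=[O:8]`. N6-C11 breaks and N6-N12 forms. The nitrogen, with its hydrogen and its hydroxyl group, leaves the carbonyl carbon and ends on the other hydroxyl-bearing nitrogen, two atoms along the chain. C9-N12 drops to a single bond, and C11-C9 rises to a double bond. C11 is still doubly bonded to O8 as drawn and now holds two double bonds in a row, which is a ketene group. N12 holds three single bonds: to C9, to its hydroxyl oxygen and to N6. What is new at the end is a nitrogen-nitrogen bond with a hydroxyl group on either nitrogen, and the ketene. What is gone is the amide link and the carbon-nitrogen double bond. At the transition state N6, C11, C9 and N12 form a ring of four, and O8, the fifth labelled atom, lies outside it.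

The product of the second reaction is `C1=[C:4]=C([NH3+:2])N[CH-]1`. C4-H4 breaks and N2-H4 forms, and these are the two bonds that change. The hydrogen goes from a ring carbon to the nitrogen of the amino group, which stands on the neighbouring ring carbon. N2 then bears three hydrogens and a formal positive charge. C4 bears no hydrogen and is drawn with a double bond to each of its two ring neighbours. The formal negative charge is drawn on the ring carbon beside the ring nitrogen. The ring of five is kept.

Read side by side, the drawings have several things in common. In each, a single molecule rearranges into a single isomer, and nothing is split off. In each, a group moves from a carbon atom to a nitrogen atom that is joined to the neighbouring carbon. In each, an amino group is present, and a carbon ends with two cumulated double bonds. They also part in many respects. The migrating group is a nitrogen with its substituents in the first reaction and a bare hydrogen in the second. The first molecule is an open chain with three oxygen atoms, the second a ring with none. The amino group is a bystander in the first reaction and the receiving site in the second. The first product is drawn free of formal charges, the second with two. On the count of molecules and the part of hydrogen, in the second reaction a hydrogen is among the atoms whose bonds form or break, in the first reaction none is; both start from one molecule and end as one.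

Each barrier is counted from the minimum at the reactant end of the path; all stand at ωB97M-V/def2-TZVP on geometries from B3LYP-D3(BJ)/def2-SVP in the gas phase. Zero-point and thermal terms come from a frequency calculation at B3LYP-D3(BJ)/def2-SVP, at 298.15 K. From electronic energy to free energy, the first reaction's barrier in kcal/mol reads 85.6 (electronic energy), 83.7 (zero-point energy added), 83.4 (enthalpy), 84.1 (free energy, harmonic, 1 atm), 84.0 (free energy, low modes after Grimme, 1 M). For the second reaction, in kcal/mol: 88.4 in electronic energy, 85.2 with zero-point energy, 85.0 as an enthalpy, 85.2 as a free energy (harmonic, 1 atm), 85.2 as a free energy (low modes after Grimme, 1 M). Moving the standard state from 1 atm to 1 M leaves both free-energy barriers as they are: in each reaction one species goes in and one saddle point comes out. What is left of the last step once the standard state is set aside, about -0.2 in the first reaction and about 0.0 kcal/mol in the second, is the low modes' treatment after Grimme.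

Between the nitrogen shift of the open chain and the hydrogen shift of the aminopyrrole, the second reaction's barrier is the higher in both: by 2.8 kcal/mol in electronic energy and by 1.2 kcal/mol in free energy (low modes after Grimme, 1 M), a gap narrower by 1.6 kcal/mol. For the open chain, whose N6, C11, C9 and N12 make up the ring of four, -1.9 kcal/mol is the first reaction's zero-point step; the 2,894 reactions from one molecule with no hydrogen among the atoms whose bonds form or break, whose changing bonds close a ring of four, have a median of -1.9, with the first tenth at -3.3 and the last at -0.8 kcal/mol: it lies between the two tenths. In the aminopyrrole H4 goes from C4 to N2, and the second reaction's zero-point step, -3.2 kcal/mol, lies between the first and the last tenth of the 624 reactions from one molecule, where a hydrogen goes from carbon to nitrogen: median -3.9, first and last tenth -4.9 and -3.1 kcal/mol. With both rearrangements set side by side, zero-point energy shifts the second reaction's barrier by -3.2 and the first reaction's by -1.9 kcal/mol; 1.3 kcal/mol lies between the two steps, and the lower one is the second reaction's. Counted off the drawings, the open chain has five bonds to hydrogen and the aminopyrrole six; the first reaction has five modes above 2,500 cm-1 in the reactant and five at the saddle point; the second has six and five; in both the first count equals the number of bonds to hydrogen atoms. C4-H4, which breaks in the second reaction, is one of the six bonds to hydrogen of the aminopyrrole, and the modes above 2,500 cm-1 move the first reaction's barrier by -0.4 and the second's by -5.2 kcal/mol: the second reaction's part is the lower by 4.8 kcal/mol; all other modes together move the first's by -1.5 and the second's by +2.0 kcal/mol. Beside the nitrogen shift of the open chain stands the hydrogen shift of the aminopyrrole, and the zero-point step is the lower where a hydrogen is among the atoms whose bonds form or break, as in 79 of 100 pairs of this kind. The modes above 2,500 cm-1 are the stretches of the bonds to hydrogen; in the second reaction the hydrogen whose bond breaks has no such stretch at the saddle point, and that stretch's zero-point energy comes off the barrier.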